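A: The forecaster could see the structures, the bonds that change, the level and the medium, and it could see no number of the calculation. The reaction as drawn is `O=[C:7]=[N:3][CH:1](O)O>>O=[CH:7][N:3]=[C:1](O)O`.

B: Read it off for me.

A: H1 stands on C1, which carries two hydroxyl groups and is bound to N3. N3 is bound to C7, the central carbon of the isocyanate group. Across the step C7-H1 forms and C1-H1 breaks. C1-N3 rises to a double bond, and N3-C7 drops to a single bond. At the transition state the reacting atoms H1, C1, N3 and C7 form a ring of four atoms.

B: What kind of shift did the forecaster take that for?

A: The forecaster reasoned that the hydrogen would cross a single nitrogen atom in a hydride-type transfer. The forecaster argued that the two hydroxyl groups on C1 would stabilize the positive character left behind. It reasoned that C7 would be a natural acceptor for a hydride. Both features should lower the barrier against an unactivated shift.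

B: And what should work against them?

A: The forecaster judged that the four-membered arrangement would still carry a severe geometric penalty.

B: What about the bonds at the hydrogen?

A: The forecaster pictured H1 bridging C1 and C7 in a symmetric-looking arrangement. It expected C1-H1 to be slightly shorter than C7-H1 there. It concluded that the transition state would be central.

B: Then to the calculation. What does the saddle point look like in its imaginary mode?

A: The saddle point has a single imaginary frequency of 1180i cm-1. Of the stretching of the two forming and breaking bonds in the imaginary mode, C1-H1 makes up 54%.

B: How high does it stand?

A: Unless something else is named, an energy here is an electronic energy at ωB97M-V/def2-TZVP on geometries from B3LYP-D3(BJ)/def2-SVP in the gas phase, and a barrier is counted from the minimum at the reactant end of the path. In the calculation the step has a 56.5 kcal/mol barrier in electronic energy above the minimum at the reactant end of the path at ωB97M-V/def2-TZVP//B3LYP-D3(BJ)/def2-SVP in the gas phase. The blind forecast of 38.0 kcal/mol for the barrier in electronic energy above the minimum at the reactant end of the path at ωB97M-V/def2-TZVP//B3LYP-D3(BJ)/def2-SVP in the gas phase lies 18.5 kcal/mol under the calculated value.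

B: And the two ends of the path?

A: The step carries a reaction energy in electronic energy between the minima at the two ends of the path at ωB97M-V/def2-TZVP//B3LYP-D3(BJ)/def2-SVP in the gas phase that comes to 3.1 kcal/mol.

B: Now take the breaking bond, from its start to the saddle point.

A: The optimised structures have C1-H1 at 1.11 Å at the reactant end of the path and C1-H1 at 1.53 Å at the transition state. The forecast of 1.35 Å for C1-H1 is 0.18 Å shorter than the calculated value.

B: The forming bond, read back from the product?

A: The calculation has C7-H1 at 1.14 Å at the product end of the path and C7-H1 at 1.44 Å at the transition state. The forecast of 1.42 Å for C7-H1 is 0.02 Å shorter than the calculated value and counts as a hit.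

B: Set the two bonds side by side.

A: C1-H1 at the transition state, 1.53 Å, is longer than C7-H1, 1.44 Å. The forecast that C1-H1 would be the shorter of the two does not hold.

B: How far have the bonds come at that point?

A: By bond order is meant the Wiberg bond order in the IAO basis, by charge the IAO charge, at B3LYP-D3(BJ)/def2-SVP. The hydrogen is held by a bond order of 0.40 for C7-H1 at the transition state and a bond order of 0.35 for C1-H1. The heavy-atom chain has a bond order of 1.05 for C1-N3 and a bond order of 1.47 for N3-C7. Along the path the bonds change in one stage. C7-H1 has covered 45% of the way to its product bond order at the transition state, and C1-H1 has covered 61% of the way to its product bond order.

B: And for the pair as a whole?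

A: The two forming and breaking bonds have made 53% of their change in bond order on average. Alongside stands a synchronicity of 0.85 at the transition state. On the position of the saddle point, the blind forecast that the transition state would be central holds: the transition state is central.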